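The trifluoroacetyl member: `O=C(C(F)(F)F)[C@:3]1(C(F)(F)F)[CH2:8][C:2](=O)[O:7]1>>O=[C:2]=[CH2:8].O=C(C(F)(F)F)[C:3](C(F)(F)F)=[O:7]`. The (methoxycarbonyl)methyl member: `COC(=O)C[C@@:3]1(C(F)(F)F)[CH2:8][C:2](=O)[O:7]1>>COC(=O)C[C:3](C(F)(F)F)=[O:7].O=[C:2]=[CH2:8]`. The pair shown is made of two reactions of a single class: from left to right as drawn, a [2+2] cycloreversion of a beta-lactone to a ketene and a carbonyl compound each time.

Same in both reactions: the left-hand side is one molecule built on a four-membered lactone ring. Its ring atoms are C3, C8, C2 and O7, with an exocyclic carbonyl oxygen on C2, a methylene carbon at C8 and a trifluoromethyl group on C3. Also the same: the right-hand side is two molecules, and one of them is the ketene `[CH2:8]=[C:2]=O`, made up of C2, C8 and that exocyclic oxygen. The other molecule on the right holds C3 and O7, and it is `O=C(C(=O)C(F)(F)F)C(F)(F)F` for the trifluoroacetyl member and `COC(=O)CC(=O)C(F)(F)F` for the (methoxycarbonyl)methyl member.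

Bond changes, identical for both members: C8-C3 and O7-C2 break. C8-C2 rises to a double bond, and C3-O7 rises to a double bond.

The one group that changes is the second substituent on C3, an atom whose bonds change. In the trifluoroacetyl member that group is trifluoroacetyl, attached through its carbonyl carbon; on the right-hand side it stands on C3, the carbon of the new carbonyl group, so the product has two adjacent carbonyl groups. In the (methoxycarbonyl)methyl member the group is attached through its methylene carbon, and the ester carbon sits on that methylene; on the right-hand side this group also stands on C3.

Two reaction energies within 1.0 kcal/mol of each other are too close to call; otherwise the more negative one is named as the lower; the four numbers rest on the structures optimised in the gas phase; what is compared throughout is the electronic reaction energy at B3LYP-D3(BJ)/def2-SVP; one definition serves both members: right-hand side less left-hand side, taken between the separate, relaxed molecules of the two sides. For the reaction energy in the gas phase the calculation returns 37.5 kcal/mol for the trifluoroacetyl member and 36.0 kcal/mol for the (methoxycarbonyl)methyl member: a difference of 1.5 kcal/mol, and the (methoxycarbonyl)methyl member lies lower. The trifluoroacetyl member's reaction energy in a conductor-like polarizable continuum model of toluene amounts to 37.9 kcal/mol, the (methoxycarbonyl)methyl member's to 35.9 kcal/mol; the two differ by 2.0 kcal/mol, with the (methoxycarbonyl)methyl member the lower. On paper, the (methoxycarbonyl)methyl member's reaction forwards and the trifluoroacetyl member's backwards add up to an exchange, whose energy is the (methoxycarbonyl)methyl member's reaction energy less the trifluoroacetyl member's. The step from the gas phase to the conductor-like model of toluene changes the reaction energy of the trifluoroacetyl member by +0.4 kcal/mol and that of the (methoxycarbonyl)methyl member by -0.1 kcal/mol; that takes the difference from -1.5 kcal/mol to -2.0 kcal/mol: a change of 0.5 kcal/mol. For 170 pairs from 138 reactions of the class, a pair's difference changes by a median of 0.2 kcal/mol, against 0.2 kcal/mol for a reaction energy alone, both as sizes; in eight pairs out of ten the change is 0.5 kcal/mol or less; a lower member can be named in the gas phase in 136 pairs: in the conductor-like model of toluene the same member is lower in 135, the other in none, and the call is too close in 1; that count includes this pair. For one more pair from the class, no correction is applied: the difference in the gas phase is taken over in the conductor-like model of toluene, and eight times out of ten that misses by 0.5 kcal/mol or less; of the 136 ranked pairs the ranking survives in 135; here the difference is no steadier than a single reaction energy, whose median shift is 0.2 kcal/mol against 0.2 kcal/mol; the counts compare one setting with the other and give no verdict on the continuum model. This pair's own difference changes by 0.5 kcal/mol between the two settings, within the rule's 0.5 kcal/mol; and the (methoxycarbonyl)methyl member keeps the lower reaction energy from the gas phase to the conductor-like model of toluene.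

How often such an estimate holds was counted on some computed cases of the class; for further cases it may hold less often.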